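`Br[C:2]#[N+:5][O-:9].O=C1C=CC(=O)[CH:7]=[C:6]1Br`

As drawn, each reacting carbon of the quinone has a carbonyl group next to it, and the two carbons differ in what else they carry: C6 bears a bromine atom, C7 a hydrogen atom. The molecule is `O=C1C=CC(=O)[C:6](Br)=[CH:7]1`, a benzoquinone with one bromine substituent on its six-membered ring. Its C6-C7 double bond is one of two carbon-carbon double bonds in that ring; the other has a hydrogen atom on each of its carbons and carries no label. The partner, `[O-:9][N+:5]#[C:2]Br`, is bromonitrile oxide: bromine sits on C2, C2 is triply bonded to N5, which has the formal positive charge, and N5 is singly bonded to O9, which has the formal negative charge.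

The reaction as drawn is `Br[C:2]#[N+:5][O-:9].O=C1C=CC(=O)[CH:7]=[C:6]1Br>>O=C1C=CC(=O)[C@H:7]2[O:9][N:5]=[C:2](Br)[C@@:6]12Br`. Two bonds form, C2-C6 and O9-C7, so the carbon end of the partner joins the bromine-bearing ring carbon and its oxygen end joins the ring carbon that bears hydrogen. In the same step C6-C7 drops to a single bond and C2-N5 goes from a triple to a double bond, and the formal charges on N5 and O9 are gone.

The product, `O=C1C=CC(=O)[C@:6]2(Br)[C:2](Br)=[N:5][O:9][C@H:7]12`, holds a new five-membered ring that runs from C7 through O9, N5, C2 and C6 back to C7, and this ring shares C6 and C7 with the six-membered ring. The bromine of the partner stays on C2, whose neighbours are now N5, C6 and that bromine. The ring bromine stays on C6, now a saturated carbon bonded to this bromine, C2, C7 and the adjacent carbonyl carbon. C7 keeps its hydrogen and is bonded as well to O9, C6 and the other carbonyl carbon. Both carbonyl groups and the unlabelled carbon-carbon double bond are drawn unchanged, and C6 and C7 are each drawn with a defined configuration.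

A card of this reaction's class is counted over 54 reactions that we have computed ourselves, each with a path that joins its two ends; each is, as drawn, a 1,3-dipolar cycloaddition of a nitrile oxide to an alkene; all of them pair a nitrile oxide with a doubly activated cyclic alkene; this reaction, of which the same holds, is not among them. The level is ωB97M-V/def2-TZVP//B3LYP-D3(BJ)/def2-SVP in the gas phase, the energies are electronic, and a barrier counts from the separated molecules. On the card the middle eight tenths of the barriers run from 5.1 kcal/mol to 12.6 kcal/mol, around a median of 7.4 kcal/mol: that median is the estimate for this reaction. As an estimate for a member left out, the median of the others has a mean absolute error of 2.3 kcal/mol; for 56% of the members it lies within two kcal/mol. This reaction's barrier from the calculation itself is 9.3 kcal/mol. Against the card's middle eight tenths this barrier lies inside the span. The estimate missed by 1.9 kcal/mol, too low; that is about as large as the card's mean error of 2.3 kcal/mol. At the saddle point, C2-C6: between 2.11 Å and 2.24 Å in eight of ten of the card's reactions, 2.16 Å in their median, which is the estimate, 2.20 Å in the calculation, 0.04 Å apart; O9-C7: between 2.20 Å and 2.38 Å in eight of ten of the card's reactions, 2.29 Å in their median, which is the estimate, 2.22 Å in the calculation, 0.07 Å apart. To within 0.03 Å the calculation has the two forming bonds equally long, whereas the estimate makes O9-C7 the longer. As judged by how far its bonds have changed, the saddle point is early.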